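Notes for later, the step as drawn: `C[N-:8][N+:6]#[C:1]C(F)(F)F.CN(C)C(=O)[C:9]#[CH:4]>>CN(C)C(=O)[c:9]1[c:1](C(F)(F)F)[n:6][n:8](C)[cH:4]1`. On the left, N8 carries a methyl group and C1 a trifluoromethyl group, while C9 carries a dimethylamide group through its carbonyl carbon and C4 carries one hydrogen. As drawn, from left to right, this step is a 1,3-dipolar cycloaddition of a nitrile imine to an alkyne.

The nitrile imine `C[N-:8][N+:6]#[C:1]C(F)(F)F` is an open chain of three reacting atoms: C1 is triple-bonded to N6, and N6 is single-bonded to N8. Its formal charges are plus on N6 and minus on N8. The alkyne `[CH:4]#[C:9]C(=O)N(C)C` is a terminal one, with its triple bond between C9 and C4.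

On the right there is one molecule, `CN(C)C(=O)[c:9]1[cH:4][n:8](C)[n:6][c:1]1C(F)(F)F`. Its ring has five atoms, three carbons and two nitrogens, running C1, N6, N8, C4, C9 and back to C1, and no formal charge is drawn anywhere in it.

Two bonds are new. C1-C9 forms, which makes the carbon with the trifluoromethyl group and the carbon with the dimethylamide group ring neighbours. N8-C4 forms, which puts the nitrogen with the methyl group next to the ring carbon with the hydrogen. No bond breaks as drawn. C1-N6 and C9-C4, both triple on the left, are ring bonds on the right.

Electronic energies in the gas phase are used throughout; each reaction energy is taken between the separate, relaxed molecules of the two sides; the geometries come from B3LYP-D3(BJ)/def2-SVP and stay the same at both levels. At B3LYP/def2-SVP this step's reaction energy is -110.3 kcal/mol; at B3LYP-D3(BJ)/def2-SVP it is -118.2 kcal/mol: the reaction energy shifts by -7.9 kcal/mol. Over 384 counted steps of this class, the median shift is -7.7 kcal/mol, with eight of ten between -9.7 kcal/mol and -5.3 kcal/mol; this step is among those counted and lies inside that span. Given a further step of the class, its reaction energy at B3LYP/def2-SVP less 7.7 kcal/mol stands for the one at B3LYP-D3(BJ)/def2-SVP, with a margin of 2.4 kcal/mol, as far as that span reaches from the median; it is the shift's spread that the margin measures: how near either level comes to the true value is another matter. Worked on this step, -110.3 kcal/mol less 7.7 kcal/mol makes -118.0 kcal/mol; the calculation at B3LYP-D3(BJ)/def2-SVP has -118.2 kcal/mol, a gap of 0.2 kcal/mol, inside the margin.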